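Let's start with what the forecaster could see, and what it could not. It had the structures, the bonds that change, the level of theory, the medium and the question asked. It had no number from the calculation. You are in the same seat for the next few minutes, so look at the reaction as drawn: `O=[c:3]1[o:1][c:4](-c2cccc(-c3ccccn3)c2)[n:5][s:2]1>>O=[C:3]=[O:1].c1ccc(-c2cccc([C:4]#[N+:5][S-:2])c2)nc1`. The step drawn here, read from left to right, is a loss of carbon dioxide from a 1,3,4-oxathiazol-2-one to a nitrile sulfide.

What can you read straight off the drawing? The ring has five atoms: O1, C3, S2, N5 and C4. C3 carries the oxygen outside the ring, and C4 carries a benzene ring with a pyridyl group on it. Two bonds break, C4-O1 and S2-C3. C3 leaves with O1 and the outer oxygen as carbon dioxide, while C4, N5 and S2 stay joined as the nitrile sulfide. As drawn, C3-O1 rises to a double bond and C4-N5 rises to a triple bond.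

What does that leave you to estimate? First, the barrier. The forecaster reasoned that the release of a very stable small molecule would help the step along. It thought the nitrile sulfide would be a high-energy dipole that would hold the step back. It argued that rings of this kind need prolonged heating to fragment, and it inferred one figure for the barrier from that.

Next, which bond would stretch the most? The forecaster judged S2-C3 to be the weaker and longer bond. It reasoned that sulfur would tolerate a stretched, partly bonded state. It expected S2-C3 to be elongated the most at the transition state. The forecaster judged C4-O1 to be stronger and shorter, and it expected that bond to stretch less in relative terms. Finally, the forecaster pictured both bonds as partly broken to a like degree, and it concluded that the transition state should sit in the middle of the path.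

Now let's open the calculation. Here is the convention for what follows: unless something else is named, an energy here is an electronic energy at ωB97M-V/def2-TZVP on geometries from B3LYP-D3(BJ)/def2-SVP in the gas phase, and a barrier is counted from the minimum at the reactant end of the path. So how high is the climb? The calculation gives a 40.7 kcal/mol barrier in electronic energy above the minimum at the reactant end of the path at ωB97M-V/def2-TZVP//B3LYP-D3(BJ)/def2-SVP in the gas phase. The blind forecast of 34.0 kcal/mol for the barrier in electronic energy above the minimum at the reactant end of the path at ωB97M-V/def2-TZVP//B3LYP-D3(BJ)/def2-SVP in the gas phase was 6.7 kcal/mol too low. The profile closes with a reaction energy of 16.9 kcal/mol in electronic energy between the minima at the two ends of the path at ωB97M-V/def2-TZVP//B3LYP-D3(BJ)/def2-SVP in the gas phase. And what lies between the two ends? The path runs in one stage.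

Turn now to the carbon-oxygen bond. You start from a C4-O1 distance of 1.37 Å at the reactant end of the path and arrive at a C4-O1 distance of 2.05 Å at the transition state. The forecast of 1.90 Å for C4-O1 was 0.15 Å too short, which counts as a hit. What about the carbon-sulfur bond? The optimised structures have an S2-C3 distance of 1.79 Å at the reactant end of the path and an S2-C3 distance of 2.19 Å at the transition state. The forecast of 2.40 Å for S2-C3 was 0.21 Å too long. The guess that S2-C3 would stretch the most does not hold: C4-O1 stretches more.

How far have the bonds come at the top of the climb? You need one definition here: bond orders are Wiberg bond orders in the IAO basis and charges are IAO charges, at B3LYP-D3(BJ)/def2-SVP. The bond order of S2-C3 at the transition state, 0.53, is larger than that of C4-O1, 0.27. Among the bonds that remain, the computed structure has a C4-N5 bond order of 2.23 at the transition state and a C3-O1 bond order of 1.54. Follow the sulfur next, from S2 with a charge of 0.35 e at the reactant end of the path to S2 with a charge of 0.11 e at the transition state. The ring oxygen goes from O1 with a charge of -0.30 e at the reactant end of the path to O1 with a charge of -0.44 e at the transition state. Now put the breaking bonds on a scale. C4-O1 stands at 74% of its change in bond order, and S2-C3 stands at 49% of its change in bond order. The bonds are broken less evenly than the forecaster pictured, with C4-O1 further along. The two breaking bonds have made 62% of their change in bond order on average. The blind forecast that the transition state would be central does not hold: the transition state is late.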